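`CC(C)/[CH:2]=[S+:1]/[O-:3].Fc1cccc([CH:9]=[CH2:7])c1>>CC(C)[C@@H:2]1[S:1][O:3][CH2:7][C@H:9]1c1cccc(F)c1`

`CC(C)/[CH:2]=[S+:1]/[O-:3].CN(C)C(=O)[CH:9]=[CH2:7]>>CC(C)[C@@H:2]1[S:1][O:3][CH2:7][C@H:9]1C(=O)N(C)C`

The two reactions shown share their class: either one, taken from left to right as drawn, is a 1,3-dipolar cycloaddition of a sulfine (a thiocarbonyl oxide) to an alkene.

One change between the two: the group on C9. The 3-fluorophenyl member carries a 3-fluorophenyl ring there, the dimethylcarbamoyl member a dimethylcarbamoyl group. Left-hand side, each member: two separate molecules. One is the sulfine, identical in both: C2 bears an isopropyl group and a hydrogen and is double-bonded to S1, and S1, with a formal plus charge, holds O3, with a formal minus charge. The other is the alkene, with C7 as its methylene end and C9 as the carbon bearing the group. Right-hand side, each member: one molecule, a five-membered ring running C2, S1, O3, C7, C9 and back to C2. Two bonds are new there: C2-C9 forms, and O3-C7 forms. C2-S1 drops to a single bond, C9-C7 drops to a single bond, and the formal charges on S1 and O3 are gone. C2 and C9 are drawn as stereocentres in both products. Now the group itself. It sits directly on C9, an atom whose bonds change, on both sides of the arrow: on an alkene carbon at left, on a ring carbon at right. In the 3-fluorophenyl member C9 is bonded to a carbon of the benzene ring, and the fluorine stands meta to that carbon. In the dimethylcarbamoyl member C9 is bonded to the carbonyl carbon, which bears the oxygen and the dimethylamino nitrogen.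

In the solvent model no structure is relaxed again: reactants and products stand as optimised in the gas phase; which member has the lower, that is the more negative, reaction energy is said only for differences above 1.0 kcal/mol; the reaction energies compared are electronic ones, from the single level B3LYP-D3(BJ)/def2-SVP; both reaction energies are defined alike: the difference between the separate, relaxed molecules of the two sides, with the left-hand side subtracted. In the gas phase the reaction energy of the 3-fluorophenyl member is -42.3 kcal/mol and that of the dimethylcarbamoyl member -45.3 kcal/mol: a difference of 3.0 kcal/mol, and the dimethylcarbamoyl member lies lower. In a conductor-like polarizable continuum model of toluene the 3-fluorophenyl member shows a reaction energy of -40.3 kcal/mol, the dimethylcarbamoyl member one of -43.4 kcal/mol; the difference comes to 3.1 kcal/mol, and the lower value belongs to the dimethylcarbamoyl member. On paper, the dimethylcarbamoyl member's reaction forwards and the 3-fluorophenyl member's backwards add up to an exchange, whose energy is the dimethylcarbamoyl member's reaction energy less the 3-fluorophenyl member's. From the gas phase to the conductor-like model of toluene, +2.0 kcal/mol is the shift of the 3-fluorophenyl member's reaction energy and +1.9 kcal/mol that of the dimethylcarbamoyl member's: the difference goes from -3.0 kcal/mol to -3.1 kcal/mol, a change of 0.1 kcal/mol. Within the class (480 counted pairs from 376 reactions), the median shift of a reaction energy is 1.8 kcal/mol in size, the median change of a difference 0.3 kcal/mol; eight in ten differences change by 0.5 kcal/mol or less; a lower member can be named in the gas phase in 374 pairs: in the conductor-like model of toluene the same member is lower in 364, the other in none, and the call is too close in 10; this pair is part of that count. Looking ahead to the next pair of this class, the difference in the conductor-like model of toluene can be put equal to the one in the gas phase, a rule that is off by 0.5 kcal/mol or less eight times out of ten; the ranking is kept in 364 of 374 ranked pairs; the 0.3 kcal/mol of a difference compares with 1.8 kcal/mol for a reaction energy on its own: at least double; the 0.5 kcal/mol reflects how the differences scatter, not how accurate the continuum model is. Carried over unchanged, this pair's difference would be off by 0.1 kcal/mol, within the 0.5 kcal/mol allowed; the dimethylcarbamoyl member stays the lower member, in the gas phase and in the conductor-like model of toluene.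

How often such an estimate holds was counted on some computed cases of the class; for further cases it may hold less often.

A basis as small as def2-SVP describes oxidised sulfur poorly. The gas-phase reaction energies are better taken from ωB97M-V/def2-TZVP, which on the same geometries gives -33.6 kcal/mol for the 3-fluorophenyl member and -36.6 kcal/mol for the dimethylcarbamoyl member.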